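Two new bonds have to be made in `CS(=O)(=O)[N:2]=[N+:8]=[N-:9].CO/[CH:7]=[CH:5]/C#N>>CO[C@@H:7]1[N:2](S(C)(=O)=O)[N:8]=[N:9][C@H:5]1C#N`: N2-C7 and N9-C5. No bond breaks as drawn. In the azide the three nitrogens stand in a row, with N2 bearing the methanesulfonyl group, N8 in the middle and N9 at the open end. In the alkene the methoxy group stands on C7 and the cyano group on C5. So N2-C7 joins the substituted azide nitrogen to the methoxy carbon, and N9-C5 joins the end nitrogen to the carbon with the cyano group. C7-C5 drops to a single bond, and N2-N8 drops to a single bond too. The product holds a five-membered ring of N2, N8, N9, C5 and C7, with the methanesulfonyl group still on N2 and a double bond drawn between N8 and N9. The methoxy and cyano groups end up on neighbouring ring atoms, C7 and C5, and the triple bond of the cyano group stays as drawn.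

The step drawn here, read from left to right, is a 1,3-dipolar cycloaddition of an azide to an alkene.

With the structures in place, the path can be followed from the reactant end to the product end. Two conventions hold from here on. The level is B3LYP-D3(BJ)/def2-SVP in the gas phase, the energies are given in electronic energy and a barrier is counted from the complex of the two partners, unless something else is named. Also, by bond order is meant the Wiberg bond order in the IAO basis.

Take N2-C7 and N9-C5 on the way up the path. 26% into the stretch of the path in which the bonds change, the electronic energy at B3LYP-D3(BJ)/def2-SVP in the gas phase stands at 18.1 kcal/mol above the complex of the two partners; N2-C7 is 2.34 Å long (bond order 0.14), N9-C5 is 2.29 Å long (0.21).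

Where does the transition state lie? The transition state comes at 45% of the stretch of the path in which the bonds change.

How high is it? For the climb to it, the calculation finds a 20.5 kcal/mol barrier in electronic energy above the complex of the two partners at B3LYP-D3(BJ)/def2-SVP in the gas phase. Next to that number stands a 24.2 kcal/mol barrier in electronic energy above the complex of the two partners at ωB97M-V/def2-TZVP//B3LYP-D3(BJ)/def2-SVP in the gas phase.

Which of the two new bonds has come further at this saddle point? N9-C5 is further along than N2-C7 at the transition state. And how far have they come on average? At the transition state the two forming bonds stand, on average, at 38% of their change in bond order; under 40% counts as early and over 60% as late, so it is early; the per cent of the stretch measures something else, the place on the way.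

Do N2-C7 and N9-C5 change together or one after the other? Along the path N2-C7 lags behind N9-C5. N9-C5 is half changed at 47% of the stretch of the path in which the bonds change, and N2-C7 is half changed at 65% of that stretch. Along the path the bonds change in one stage.

Back to the lengths of N2-C7 and N9-C5. 98% into the stretch of the path in which the bonds change, the electronic energy at B3LYP-D3(BJ)/def2-SVP in the gas phase stands at 0.4 kcal/mol below the complex of the two partners; N2-C7 is 1.60 Å long (bond order 0.83), N9-C5 is 1.51 Å long (0.94). The path goes on beyond the point at 98% of that stretch: the energy there is still 8.3 kcal/mol above the minimum at the product end of the path. The calculation gives a reaction energy that comes to -8.7 kcal/mol in electronic energy between the minima at the two ends of the path at B3LYP-D3(BJ)/def2-SVP in the gas phase.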